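A: The forecaster thought of one thing on seeing `[CH:6](CC[C@H]1CCNCCC1)[c:9]1c[nH]cn1.C(=O)(OC)[CH:8]=[CH2:5]>>C1[C@@H](CCCNC1)CC[C@@H:6]([CH2:5][CH:8]C(OC)=O)[c:9]1nc[nH]c1`: a secondary radical at C6, next to the imidazole ring, should attack C5 of the methyl acrylate.

B: How is the step classed, as drawn?

A: The drawing shows an attack of a carbon radical on an alkene with an acceptor group.

B: Which bonds change in the drawing?

A: C6-C5 forms between the carbon next to the imidazole ring and the terminal carbon of the methyl acrylate, and C5-C8 becomes a single bond.

B: What height of barrier came from that reading?

A: The forecaster reasoned that the ring would share the radical at C6, much like a benzylic radical. It expected part of that stabilisation to be lost at the transition state, which should raise the barrier.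

B: Did anything pull the other way?

A: The forecaster judged the radical nucleophilic, and it thought the ester group would lower the acceptor orbital of the alkene. That polar match should pull the barrier back down.

B: What about the attraction between the two partners?

A: The forecaster expected them to attract each other in the gas phase through stacking and dispersion. A weak contact between hydrogen atoms of the ring or amine and the ester group might add to that. It reasoned that part of this attraction would be lost at the tightly oriented transition state, which should add to the barrier.

B: And the forming bond?

A: The forecaster reasoned that a stabilised radical adding to an activated alkene should give an early transition state with a long C6-C5.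

B: Now the calculation. What is its basis?

A: Gas-phase electronic energy is meant, counted from the partners' complex. The source of both geometries and energies is the neural network potential OrbMol v2.

B: How high is the climb?

A: The addition has a 9.6 kcal/mol barrier. The blind forecast of 10.5 kcal/mol for the barrier lay 0.9 kcal/mol too high. The barrier counts from one conformer and arrangement of the partners, and a lower one may exist.

B: And the energy of the whole step?

A: The addition comes with a -14.2 kcal/mol reaction energy, between the minima at either end.

B: Take the alkene bond next. What are its lengths?

A: The optimised structures have a C5-C8 length of 1.32 Å at the reactant end, C5-C8 at 1.36 Å at the transition state and C5-C8 at 1.48 Å at the path's product end.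

B: And C6-C9, the link from the radical carbon to the ring?

A: Here the calculation returns C6-C9 of length 1.40 Å at the reactant end, C6-C9 at 1.43 Å in the transition state and C6-C9 at 1.50 Å at the end of the path.

B: Now the new bond.

A: For this bond the computation yields C6-C5 of length 1.56 Å at the product end and C6-C5 at 2.20 Å in the transition structure. The guess of 2.29 Å for C6-C5 lay 0.09 Å too long. The potential aims to copy ωB97M-V with def2-TZVPD.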